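The forecaster could see the structures and the list of changing bonds, and it could see no number of the calculation. The step as drawn is `[H]/N=[C:3](/C)[N:6](C)[N:2](C)[N:4](C)N>>C/[N:6]=[N:2]/C.[H]/N=[C:3](/C)[N:4](C)N`. Reading along the reactant, C3 carries a methyl group and an imine nitrogen with its hydrogen. A chain of nitrogen atoms runs from C3 through N6, N2 and N4 to a terminal amino nitrogen, and each of N6, N2 and N4 bears a methyl group. On the product side, N6 and N2 stand in `C/[N:6]=[N:2]/C`, while C3 is bound to N4 in `[H]/N=[C:3](/C)[N:4](C)N`. So N4-C3 forms, N6-C3 breaks, N2-N4 breaks and N2-N6 rises to a double bond. C3, N6, N2 and N4 are the reacting atoms, and at the transition state they form a ring of four atoms.

The forecaster reasoned that the lone pair on N4 would attack C3. It pictured C3 as electrophilic because the imine nitrogen could accept electron density. It reasoned that the imine nitrogen would then push back and expel N6. The lone pair on N6 was expected to form the new double bond to N2 as N2-N4 gave way. The forecaster argued that lone pairs as the donor orbitals would spare the step the orbital-symmetry penalty of a pure shift. Yet the forecaster judged that a ring of four atoms with two bonds breaking at once would keep the barrier above that of a six-centre shift and beneath that of a stepwise homolysis. From these points the forecaster inferred one figure for the barrier.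

The forecaster expected both breaking bonds to be stretched about midway between bonded and separated. It reasoned that N2-N4 would be somewhat shorter than N6-C3 because the weaker bond would be breaking toward a double bond. The forecaster concluded that a favourable overall change and a synchronous reorganisation of the bonds would make the transition state central.

How high is the step, then? A convention comes with the answer: barriers are counted from the minimum at the reactant end of the path; unless something else is named they are given in electronic energy, in the gas phase, at M06-2X/def2-TZVP//B3LYP-D3(BJ)/def2-SVP. For this step the calculation arrives at a barrier in electronic energy above the minimum at the reactant end of the path at M06-2X/def2-TZVP//B3LYP-D3(BJ)/def2-SVP in the gas phase that comes to 65.3 kcal/mol. The blind forecast of 40.0 kcal/mol for the barrier in electronic energy above the minimum at the reactant end of the path at M06-2X/def2-TZVP//B3LYP-D3(BJ)/def2-SVP in the gas phase lies 25.3 kcal/mol under the calculated value. The whole step carries a -16.6 kcal/mol reaction energy in electronic energy between the minima at the two ends of the path at M06-2X/def2-TZVP//B3LYP-D3(BJ)/def2-SVP in the gas phase.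

Next come the distances. The two bonds that must break begin with an N6-C3 distance of 1.40 Å at the reactant end of the path and an N2-N4 distance of 1.40 Å. The optimised structure of the saddle point has an N6-C3 distance of 2.08 Å at the transition state. The forecast of 1.95 Å for N6-C3 is 0.13 Å shorter than the calculated value and counts as a hit. The second breaking bond comes out with an N2-N4 distance of 1.67 Å. The forecast of 1.85 Å for N2-N4 is 0.18 Å longer than the calculated value. The bond that closes shows an N4-C3 distance of 1.66 Å, and the path ends with an N4-C3 distance of 1.39 Å at the product end of the path.

Distances alone leave open how far each bond has come. Charges are IAO charges and bond orders are Wiberg bond orders in the IAO basis, at B3LYP-D3(BJ)/def2-SVP. The bonds to C3 carry a bond order of 0.70 for N4-C3 at the transition state and a bond order of 0.33 for N6-C3. The two bonds between nitrogen atoms carry a bond order of 0.70 for N2-N4 and a bond order of 1.16 for N2-N6. On N6 the calculation places a charge of -0.11 e on N6 at the reactant end of the path and then a charge of -0.41 e on N6 at the transition state. On N4 it places a charge of -0.08 e on N4 at the reactant end of the path and then a charge of 0.07 e on N4 at the transition state.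

Where do the bonds stand in terms of progress? N6-C3 has made 70% of its change in bond order, and N2-N4 has made 30% of its change in bond order. The two bonds thus break less synchronously than the forecaster expected, with N6-C3 past midway and N2-N4 short of it. The three forming and breaking bonds have made 54% of their change in bond order on average, and the calculation assigns a synchronicity of 0.78 at the transition state. The path runs in one stage. As for the position of the transition state, the blind forecast that the transition state would be central holds: the transition state is central.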